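Look at the reaction as drawn, and at the groups that sit on its reacting atoms: `C[c:7]1[n:2][n:6](-c2ccccc2Cl)[c:5](=O)[o:8]1>>C[C:7]#[N+:2][N-:6]c1ccccc1Cl.O=[C:5]=[O:8]`. As drawn, from left to right, this step is a loss of carbon dioxide from a 1,3,4-oxadiazol-2(3H)-one to a nitrile imine.

What do you find on the left, in `C[c:7]1[n:2][n:6](-c2ccccc2Cl)[c:5](=O)[o:8]1`? You find a ring of five members: two carbons, two nitrogens and one oxygen. Go round it with me. C7 carries a methyl group and is bonded to N2 and O8. N2 carries no substituent, and its ring neighbours are C7 and N6. N6 carries a phenyl ring with a chlorine atom at the ortho position, and its other ring neighbour is C5. C5 carries an exocyclic oxygen as a carbonyl group, and its other ring neighbour is O8, which is bonded to C7 in turn.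

Which of these atoms take part in the change? Every atom of the ring does. The methyl group, the chlorophenyl ring and the carbonyl oxygen stay on the atoms that carry them.

Which bonds break? Two do, C7-O8 and N6-C5, and both are bonds of the ring. Cutting the ring at these two places leaves two fragments. One holds C5, O8 and the carbonyl oxygen. The other holds C7, N2 and N6 with their groups.

And what is new on the right? In `O=[C:5]=[O:8]`, C5-O8 rises to a double bond, and C5 now bears two doubly bonded oxygens. In `C[C:7]#[N+:2][N-:6]c1ccccc1Cl`, C7-N2 rises to a triple bond, and C7 bears that triple bond and its methyl group. N2 now bears a formal positive charge. N6 bears a formal negative charge, along with its bond to N2 and its chlorophenyl ring.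

B3LYP-D3(BJ)/def2-SVP for energies, geometries and harmonic frequencies alike, an ideal gas at 298.15 K and 1 atm; in this class one molecule passes through the saddle point, and barriers count from the reactant at its lowest located minimum. The Gibbs free energy of activation is the electronic barrier plus the changes in zero-point energy and thermal enthalpy, plus the entropy term, which is minus the temperature times the change in entropy. A correction of -4.9 kcal/mol leads from 50.8 kcal/mol in electronic energy to 45.9 kcal/mol in free energy. By itself the entropy term is -2.3 kcal/mol: on one molecule's way to the saddle point, translation and nearly all rotation stay as they were. Over 83 counted reactions of the class: a median of -5.0 kcal/mol, -5.7 kcal/mol to -4.2 kcal/mol for four in five; here it lies inside that range. For a further reaction of the class: its electronic barrier less 5.0 kcal/mol, margin 0.8 kcal/mol: enough in at least four of five counted reactions. 50.8 kcal/mol less 5.0 kcal/mol leaves 45.8 kcal/mol; computed: 45.9 kcal/mol; the gap, 0.1 kcal/mol, lies inside the margin.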